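I start with what is drawn. The diene is `[CH2:1]=[CH:5]/[CH:6]=[CH:4]\N`, with an amino group on C4 and a bare methylene end at C1. The partner is `O=[CH:8]O` in the hydroxy member and `N[CH:8]=O` in the amino member. C8 is the formyl carbon. It carries H8, a carbonyl oxygen and the group that varies. That group sits directly on an atom that gives up one bond and takes on another.

I list the bonds. C8-H8 breaks. C1-H8 forms. C4-C8 forms. The reacting atoms make a ring of six atoms at the transition state. In the hydroxy member the whole step is `N/[CH:4]=[CH:6]\[CH:5]=[CH2:1].O=[CH:8]O>>N[CH:4]([C:8](=O)O)/[CH:6]=[CH:5]\[CH3:1]`.

Now a guess from the structures alone. The forecaster pictured H8 moving to C1 with the character of a proton. It reasoned that C8 would then have to carry negative charge as it lets H8 go. The forecaster thought the hydroxy group would support that charge better than the amino group, and that the lone pair of the amino nitrogen would leave the formyl hydrogen less acidic. The forecaster expected the hydroxy member to have the lower barrier, by a moderate margin.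

I need energies, and here what follows is electronic energy at ωB97M-V/def2-TZVP on geometries from B3LYP-D3(BJ)/def2-SVP in the gas phase wherever nothing else is named, with each barrier counted from the complex of the two partners. On the order of the two members, the blind forecast that the hydroxy member would have the lower barrier holds: the barrier in electronic energy above the complex of the two partners at ωB97M-V/def2-TZVP//B3LYP-D3(BJ)/def2-SVP in the gas phase for the amino member, 48.5 kcal/mol, is higher than that for the hydroxy member, 46.8 kcal/mol. As for the size of the gap, the blind forecast of 4.0 kcal/mol for the gap by which the hydroxy member would lie below the other, both barriers taken in electronic energy above the complex of the two partners at ωB97M-V/def2-TZVP//B3LYP-D3(BJ)/def2-SVP in the gas phase, came out 2.3 kcal/mol too large. Stated directly, the barrier in electronic energy above the complex of the two partners at ωB97M-V/def2-TZVP//B3LYP-D3(BJ)/def2-SVP in the gas phase of the hydroxy member lies 1.7 kcal/mol below that of the amino member.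

I go to the transition states. The group stands on C8. I ask about C8-H8 at once. In the optimised structures, C8-H8 at the transition state of the hydroxy member, 1.38 Å, is shorter than that bond at the transition state of the amino member, 1.43 Å. The hydrogen's other contact is C1-H8 at 1.38 Å at the transition state of the hydroxy member, against C1-H8 at 1.35 Å at the transition state of the amino member.

How far has each bond come? For that, by bond order is meant the Wiberg bond order in the IAO basis, at B3LYP-D3(BJ)/def2-SVP. On the hydrogen transfer, the two members are about the same in the share of its change in bond order that C1-H8 has made and the share of its change in bond order that C8-H8 has made, all at the transition state. Within the hydroxy member, C8-H8 and C1-H8 are about equally far along at the transition state of the hydroxy member. Within the amino member, C8-H8 and C1-H8 are about equally far along at the transition state of the amino member, and C1-H8 is further along than C4-C8 at the transition state of the amino member.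

The remaining bond at C8 is the new carbon-carbon bond. By the computed bond orders, C4-C8 stands at 35% of its change in bond order at the transition state of the hydroxy member, and C4-C8 stands at 30% of its change in bond order at the transition state of the amino member. In length, C4-C8 at the transition state of the hydroxy member, 2.18 Å, is shorter than that bond at the transition state of the amino member, 2.30 Å.

Where does the step end? I find that the reaction energy in electronic energy between the minima at the two ends of the path at ωB97M-V/def2-TZVP//B3LYP-D3(BJ)/def2-SVP in the gas phase for the amino member, -17.2 kcal/mol, and that for the hydroxy member, -17.4 kcal/mol, are about the same. Along the path, the transition state is central in both members.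

Which distance at the transition state goes with the barrier in this pair?

In this pair the lower barrier in electronic energy above the complex of the two partners at ωB97M-V/def2-TZVP//B3LYP-D3(BJ)/def2-SVP in the gas phase goes with the shorter C4-C8 distance at the transition state.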